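I take the drawing first: `C[C:4]1(C)[CH:3]=[CH:7][CH:9]=[C:6](c2cccnc2)[S:5]1>>C[C:4](C)=[CH:3]/[CH:7]=[CH:9]\[C:6](c1cccnc1)=[S:5]`.

The forecaster's first thought was of a long, soft carbon-sulfur bond that should give way. Before I follow that thought, I read the structures myself. The ring on the left holds six atoms: S5, C4, C3, C7, C9 and C6. S5 sits between C4 and C6. C4 is saturated and carries two methyl groups. C3, C7 and C9 each carry one hydrogen. C6 carries the pyridine ring, and that ring stays on C6 on both sides of the arrow. On the left, C3-C7 and C9-C6 are drawn double. On the right, C4-C3, C7-C9 and S5-C6 are drawn double. The chain on the right runs from the dimethyl end through C3, C7 and C9 to the thiocarbonyl carbon C6. One bond breaks, S5-C4. Every other pair of bonded atoms stays bonded.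

As drawn, from left to right, this step is a six-electron ring opening of a 2H-thiopyran, in which the bond from sulfur to the saturated ring carbon breaks, to an open-chain thiocarbonyl compound with a cis middle double bond.

Now the forecast, one step at a time. The forecaster expected the two methyl groups on C4 to favour the opening. It reasoned that they should support the new alkene at C4. The forecaster expected the pyridyl group on C6 to share charge at the transition state. That should lower the barrier somewhat. A pull the other way would come from the product. The forecaster judged a thioketone to be a weakly bonded, high-energy group. It concluded that the open thione should lie above the ring. The forecaster inferred a stretched S5-C4 bond at the transition state from an uphill step and a soft bond. It expected S5-C4 to lie well beyond its normal length there. It pictured a central transition state, neither very early nor very late. The forecaster guessed one figure for the barrier and one for that distance. I now have three things to check: a barrier, a distance, a position.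

I turn to the calculation. Energies are given in free energy (harmonic, 1 M) at ωB97X-D/def2-TZVP//B3LYP-D3(BJ)/def2-SVP in the gas phase and a barrier is counted from the reactant at its lowest located minimum, unless something else is named. I want the saddle point secured before any height. The transition state has a single imaginary frequency of 266i cm-1. The path runs in one stage. Next I compare the two ends of the step. The calculation has a reaction energy of 14.2 kcal/mol between the reactant and the product, each at its lowest located minimum, in free energy (harmonic, 1 M) at ωB97X-D/def2-TZVP//B3LYP-D3(BJ)/def2-SVP in the gas phase.

How high is the pass? The climb comes out as a barrier of 29.3 kcal/mol above the reactant at its lowest located minimum, in free energy (harmonic, 1 M) at ωB97X-D/def2-TZVP//B3LYP-D3(BJ)/def2-SVP in the gas phase. The blind forecast of 24.0 kcal/mol for the barrier in free energy (harmonic, 1 M) above the reactant at its lowest located minimum at ωB97X-D/def2-TZVP//B3LYP-D3(BJ)/def2-SVP in the gas phase lies 5.3 kcal/mol under the calculated value.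

Next, the bond that breaks. The optimised ring has an S5-C4 distance of 1.86 Å at the reactant end of the path. Then comes an S5-C4 distance of 2.65 Å at the transition state. On this distance, the forecast of 2.35 Å for S5-C4 is 0.30 Å shorter than the calculated value.

One question remains, and I need two further measures for it. The bond orders are of Wiberg's kind, in the IAO basis and the charges are IAO charges, at B3LYP-D3(BJ)/def2-SVP. Charges come up now. The sulfur end of the breaking bond carries a charge of 0.14 e on S5 at the reactant end of the path, and then a charge of -0.12 e on S5 at the transition state. The carbon end carries a charge of -0.01 e on C4 at the reactant end of the path, and then a charge of 0.13 e on C4 at the transition state.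

Now the bonds, all at the same point of the path. The breaking bond keeps a bond order of 0.27 for S5-C4. Alongside it stand a bond order of 1.46 for S5-C6, a bond order of 1.46 for C4-C3 and a bond order of 1.45 for C7-C9. Then come a bond order of 1.36 for C3-C7 and a bond order of 1.33 for C9-C6. S5-C4 stands at 75% of its change in bond order. As to the look of the transition state, the blind forecast that the transition state would be central does not hold: the transition state is late.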